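Which bonds have to be made and broken in `C1C[C:2]([CH3:4])=[C:1]([CH-:8][N+:10]#[C:6]C2CC2)C1>>C1C[C:2](=[CH2:4])/[C:1](=[CH:8]\[N:10]=[CH:6]\C2CC2)C1`?

H4-C6 has to form and H4-C4 has to break. The step drawn here, read from left to right, is a [1,6] shift of hydrogen from a methyl group, cis to the dipole on the far carbon of the vinyl group, to the nitrile carbon of a C-vinyl nitrile ylide, giving a 2-azatriene.

On the left stands `[CH3:4][C:2]1=[C:1]([CH-:8][N+:10]#[C:6]C2CC2)CCC1`, a cyclopentene whose ring double bond joins C1 and C2. Its other three ring atoms are methylene carbons. C2 carries the methyl group, C4, with H4 among its three hydrogens. C1 carries C8, a carbon with one hydrogen and a formal negative charge. C8 is bonded to N10, which has a formal positive charge and a triple bond to C6, and C6 bears a cyclopropyl group and no hydrogen.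

On the right stands `[CH2:4]=[C:2]1CCC/[C:1]1=[CH:8]/[N:10]=[CH:6]/C1CC1`, a molecule with no formal charges, whose five-membered ring has two exocyclic double bonds on neighbouring ring carbons. C4-C2 rises to a double bond, and C4 is a methylene end with two hydrogens. C1-C8 rises to a double bond, and C2-C1 drops to a single bond. N10 is doubly bonded to C6. C6 has three neighbours: N10, the former H4 and the cyclopropyl group.

All energies are electronic energies in the gas phase; a reaction energy is the difference between the reactant and the product, each at its lowest located minimum; the geometries come from B3LYP-D3(BJ)/def2-SVP and stay the same at both levels. From B3LYP-D3(BJ)/def2-SVP to ωB97M-V/def2-TZVP this step's reaction energy goes from -20.0 kcal/mol to -23.7 kcal/mol; the shift is -3.7 kcal/mol. Within the class, over 166 counted steps, the shift has a median of -4.0 kcal/mol, eight of ten from -5.5 kcal/mol to -2.6 kcal/mol; this step, one of those counted, lies inside that span. For a further step of this class, take 4.0 kcal/mol off its reaction energy at B3LYP-D3(BJ)/def2-SVP to estimate the one at ωB97M-V/def2-TZVP; 1.5 kcal/mol is the margin, that span's farthest reach from its median; the margin is on the shift between the two levels alone, not on how accurate either level is. For this step the rule yields -20.0 kcal/mol less 4.0 kcal/mol, that is -24.0 kcal/mol; at ωB97M-V/def2-TZVP the calculation gives -23.7 kcal/mol, a gap of 0.3 kcal/mol, inside the margin; the rule aside, 3.7 kcal/mol separates the value at B3LYP-D3(BJ)/def2-SVP from the value at ωB97M-V/def2-TZVP.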